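In `CC(=O)OCS(=O)(=O)[N:2]=[S@:9](C)[CH2:6][CH3:8]>>[CH2:8]=[CH2:6].CC(=O)OCS(=O)(=O)[NH:2][S:9]C` we start from the bonds that have to change: H8-N2 has to form, H8-C8 has to break, and C6-S9 has to break. Let us read the left side slowly. H8 is bonded to C8, the terminal carbon of the ethyl group on S9, and C6 is the carbon of that group bonded to S9. S9 also bears a methyl group, and N2, drawn with a double bond to S9, carries the sulfonyl group with its ester chain. On the right, N2 holds the former H8 and a single bond to S9, and S9 keeps its methyl group. C8-C6 rises to a double bond. So the two carbons of the ethyl group leave S9 as a separate molecule, and the remaining atoms stay bonded as the second product.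

As drawn, from left to right, this step is a syn elimination of a sulfilimine over five centres, the nitrogen taking the beta hydrogen, giving an alkene and a sulfenamide.

We have the structures of this step from an optimisation at B3LYP-D3(BJ)/def2-SVP: the saddle point and the minima on both sides were all located there. Every other level we discuss is a single point on those geometries. So three questions go on the board. How high does the saddle point stand above the reactant? Where do the separate products stand relative to the reactant? How far do these two numbers differ from level to level?

What follows is electronic energy at B3LYP-D3(BJ)/def2-SVP in the gas phase wherever nothing else is named, with each barrier counted from the reactant at its lowest located minimum. Starting with the level of the geometries themselves, the calculation gives a barrier in electronic energy above the reactant at its lowest located minimum at B3LYP-D3(BJ)/def2-SVP in the gas phase that comes to 24.6 kcal/mol. Beside it on the board we write a reaction energy of 3.4 kcal/mol in electronic energy between the separate, relaxed molecules of the two sides at B3LYP-D3(BJ)/def2-SVP in the gas phase.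

Next comes a first set of single points, and these yield a barrier in electronic energy above the reactant at its lowest located minimum at PBE0-D3(BJ)/def2-SVP//B3LYP-D3(BJ)/def2-SVP in the gas phase that comes to 26.6 kcal/mol. For the two sides of the arrow we note a reaction energy of 8.3 kcal/mol in electronic energy between the separate, relaxed molecules of the two sides at PBE0-D3(BJ)/def2-SVP//B3LYP-D3(BJ)/def2-SVP in the gas phase. In electronic energy in the gas phase, the change from B3LYP-D3(BJ)/def2-SVP to PBE0-D3(BJ)/def2-SVP//B3LYP-D3(BJ)/def2-SVP raises the barrier, counted from the reactant at its lowest located minimum, by 2.0 kcal/mol.

The last entry on the board is a second set of single points, and the computed saddle point now comes with a barrier in electronic energy above the reactant at its lowest located minimum at ωB97M-V/def2-TZVP//B3LYP-D3(BJ)/def2-SVP in the gas phase that comes to 34.9 kcal/mol. For the two sides of the arrow we write down a reaction energy of 8.5 kcal/mol in electronic energy between the separate, relaxed molecules of the two sides at ωB97M-V/def2-TZVP//B3LYP-D3(BJ)/def2-SVP in the gas phase. In electronic energy in the gas phase, the change from B3LYP-D3(BJ)/def2-SVP to ωB97M-V/def2-TZVP//B3LYP-D3(BJ)/def2-SVP raises the barrier, counted from the reactant at its lowest located minimum, by 10.3 kcal/mol.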